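Start with the two partners as drawn. The dipole `C/[N+:9]([CH2-:8])=[CH:4]\[C:3](C)=[O:6]` carries an acetyl group on C4, a methyl group on N9 and a bare methylene end at C8. The alkene `CC(=O)N[CH:7]=[CH2:5]` has an acetamido group on C7, and C5 is its unsubstituted methylene end.

Two pairings are open. C4 can bond to C5 while C8 bonds to C7, as in `C/[N+:9]([CH2-:8])=[CH:4]\[C:3](C)=[O:6].CC(=O)N[CH:7]=[CH2:5]>>CC(=O)N[C@H:7]1[CH2:8][N:9](C)[C@@H:4]([C:3](C)=[O:6])[CH2:5]1`, and the two substituted carbons then stand apart in the ring. Or C4 can bond to C7 while C8 bonds to C5, as in `CC(=O)/[CH:4]=[N+:9](\C)[CH2-:8].CC(=O)N[CH:7]=[CH2:5]>>CC(=O)N[C@H:7]1[C@@H:4](C(C)=O)[N:9](C)[CH2:8][CH2:5]1`, and the two substituted carbons are then bonded to each other. Either way two bonds form, and C5-C7 and C4-N9 each drop to a single bond. The product `CC(=O)N[C@@H]1C[C@H](C(C)=O)N(C)C1` has a five-membered ring, and so does `CC(=O)N[C@@H]1CCN(C)[C@@H]1C(C)=O`.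

Each pairing can run endo or exo. Endo means that the acetamido group on the alkene points to the side of N9, the dipole's middle atom; exo means that it points away. That makes four paths: endo substituted carbons apart, exo substituted carbons apart, endo substituted carbons bonded and exo substituted carbons bonded.

From the structures the forecaster reasoned that the acetyl group would pull electron density away from C4 and that the amide nitrogen would push density onto C5. It reasoned that the best orbital match would join C4 to C5 and leave C8 to bond with C7. It thought that this pairing would keep the acetyl and acetamido groups apart across the ring, and the forecaster expected that both apart paths would have lower barriers than both bonded paths. Within each pairing the forecaster expected that endo would lie below exo, since the amide hydrogen should be able to reach toward O6 in the endo arrangement.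

The setting, unless another is named: electronic energy, ωB97M-V/def2-TZVP//B3LYP-D3(BJ)/def2-SVP, the gas phase, with a barrier measured from the separated molecules. On the four barriers, the blind forecast that the barriers would rise in the order the endo substituted carbons apart path, the exo substituted carbons apart path, the endo substituted carbons bonded path and the exo substituted carbons bonded path does not hold: in rising order of the barrier in electronic energy above the separated molecules at ωB97M-V/def2-TZVP//B3LYP-D3(BJ)/def2-SVP in the gas phase: the endo substituted carbons bonded path, 2.9 kcal/mol; the endo substituted carbons apart path, 4.3 kcal/mol, and the exo substituted carbons apart path, 4.9 kcal/mol, about the same; the exo substituted carbons bonded path, 6.3 kcal/mol.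

Now the transition states. The bond orders are of Wiberg's kind, in the IAO basis, at B3LYP-D3(BJ)/def2-SVP.

The endo path of the apart pairing comes up now. C8-C7 at the transition state of the endo substituted carbons apart path, 2.19 Å, is shorter than C4-C5, 2.41 Å. At that point, C4-C5 has covered 29% of the way to its product bond order at the transition state of the endo substituted carbons apart path, and C8-C7 has covered 38% of the way to its product bond order. Its exo counterpart shows C4-C5 at 2.37 Å and C8-C7 at 2.24 Å at the transition state of the exo substituted carbons apart path. C4-C5 has covered 31% of the way to its product bond order, and C8-C7 has covered 37% of the way to its product bond order.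

Next is the bonded pairing, with C4-C7 and C8-C5 as its new bonds. C4-C7 at the transition state of the endo substituted carbons bonded path, 2.77 Å, is longer than C8-C5, 2.14 Å. C4-C7 has covered 18% of the way to its product bond order at the transition state of the endo substituted carbons bonded path, and C8-C5 has covered 42% of the way to its product bond order. Put in one line, at the transition state of the endo substituted carbons bonded path, C4-C7 is less advanced than C8-C5. Its exo counterpart shows C4-C7 at 2.70 Å and C8-C5 at 2.15 Å at the transition state of the exo substituted carbons bonded path. C4-C7 has covered 20% of the way to its product bond order, and C8-C5 has covered 40% of the way to its product bond order. Across the set, the transition state is early in all four paths.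

Back to the energies, with the two endo paths side by side. The barrier in electronic energy above the separated molecules at ωB97M-V/def2-TZVP//B3LYP-D3(BJ)/def2-SVP in the gas phase of the endo substituted carbons apart path lies 1.4 kcal/mol above that of the endo substituted carbons bonded path. The endo substituted carbons bonded path is favoured over the endo substituted carbons apart path, of the paths computed. The whole series spans a range of 3.4 kcal/mol between the lowest and the highest value of the barrier in electronic energy above the separated molecules at ωB97M-V/def2-TZVP//B3LYP-D3(BJ)/def2-SVP in the gas phase in the series.

Does the reaction energy go along with the barrier here?

Among the four paths, in two of the three pairs that differ in both, the lower barrier in electronic energy above the separated molecules at ωB97M-V/def2-TZVP//B3LYP-D3(BJ)/def2-SVP in the gas phase goes with the lower reaction energy between the separate, relaxed molecules of the two sides, in the other one with the higher: the two do not go one way together; in two further pairs the barrier differs though the reaction energy does not.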